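On seeing `C[CH:9](C)[C@@H:3](c1ccccc1)[O:4][CH:2]=[O:7]>>C[C:9](C)=[CH:3]c1ccccc1.[O:4]=[CH:2][OH:7]` the forecaster thought of one cyclic movement in which the carbonyl oxygen O7 would reach back for H9 on C9. The step drawn here, read from left to right, is an ester pyrolysis (syn elimination of an acid from a carboxylic or carbonic ester).

The drawing itself settles some matters. H9-C9 breaks, C3-O4 breaks and H9-O7 forms. C9-C3 rises to a double bond, O4-C2 rises to a double bond, and C2-O7 drops to a single bond. The phenyl ring stands on C3, and two methyl groups stand on C9. On the right of the arrow, O4, C2, O7 and H9 make up the acid, with the former H9 now on O7. The atoms C3, O4, C2, O7, H9 and C9 are the ones that must meet in a ring. The drawing leaves three questions open: how long the two breaking bonds are at the saddle point, where that saddle point lies between the two ends of the path, and how high it stands. A sceptic wants each answered separately, and wants to hear the reasoning before any number.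

The forecaster reasoned that the phenyl ring on C3 would delocalise positive charge as C3-O4 lengthened. The forecaster argued that this should let that bond stretch a long way. The hydrogen was expected to be only partway across at the saddle point. The forecaster thought that C9 could also tolerate partial positive or radical character. The forecaster concluded that both effects should bring the barrier down from that of a simple unactivated ester. The forecaster judged that one coordinate well advanced and the other moderately advanced would make the transition state central overall.

Now for the calculation. For what comes next, by bond order is meant the Wiberg bond order in the IAO basis, by charge the IAO charge, at B3LYP-D3(BJ)/def2-SVP. The optimised saddle point carries a single imaginary frequency of 914i cm-1, and the path has a single stage.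

How long is the bond to the migrating hydrogen? The optimised structures give a run from an H9-C9 distance of 1.10 Å at the reactant end of the path to an H9-C9 distance of 1.25 Å at the transition state. The forecast of 1.30 Å for H9-C9 proved 0.05 Å too long, which counts as a hit.

And the carbon-oxygen bond on the other side of the ring? It goes from a C3-O4 distance of 1.46 Å at the reactant end of the path to a C3-O4 distance of 2.19 Å at the transition state. The forecast of 2.10 Å for C3-O4 proved 0.09 Å too short, which counts as a hit.

What about the oxygen receiving the hydrogen? The saddle point has an H9-O7 distance of 1.41 Å, and the path ends with an H9-O7 distance of 0.99 Å at the product end of the path.

Distances alone leave something open, so what do the bond orders say? The bond order of H9-C9 at the transition state, 0.53, is larger than that of C3-O4, 0.25. Around the ring the calculation has C9-C3 with a bond order of 1.27 at the transition state, O4-C2 with a bond order of 1.52 and C2-O7 with a bond order of 1.43.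

Which atoms can be compared across the path? For the migrating atom, set H9 with a charge of 0.14 e at the reactant end of the path beside H9 with a charge of 0.26 e at the transition state. For the oxygen on C3, set O4 with a charge of -0.34 e at the reactant end of the path beside O4 with a charge of -0.50 e at the transition state.

Which motion carries the system across the saddle point? H9-O7 makes up 53% of the stretching of the three forming and breaking bonds in the imaginary mode. H9-C9 makes up 44% of the stretching of the three forming and breaking bonds in the imaginary mode. C3-O4 makes up 2% of the stretching of the three forming and breaking bonds in the imaginary mode.

Where, then, does the saddle point lie between the two ends? Each bond has its own measure of progress. H9-O7 stands at 36% of its change in bond order at the transition state, and H9-C9 stands at 44% of its change in bond order. C3-O4 stands at 72% of its change in bond order, and at the transition state, C3-O4 is further along than H9-C9. On average the three forming and breaking bonds stand at 51% of their change in bond order at the transition state, and the calculation assigns a synchronicity of 0.79 at the transition state. The blind forecast that the transition state would be central holds: the saddle point is central.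

The remaining question is height, and it needs a convention. Unless the sentence names something else, read every energy as electronic energy at PBE0-D3(BJ)/def2-TZVP on geometries from B3LYP-D3(BJ)/def2-SVP in the gas phase and every barrier as measured from the minimum at the reactant end of the path.

What does the step cost between its two ends? The calculation arrives at a reaction energy of 4.9 kcal/mol at PBE0-D3(BJ)/def2-TZVP//B3LYP-D3(BJ)/def2-SVP in the gas phase, in electronic energy, between the minima at the two ends of the path.

Does the surrounding medium matter to the climb? At B3LYP-D3(BJ)/def2-SVP, in electronic energy, the SMD (solvation model based on density) continuum model of acetonitrile in place of the gas phase lowers the barrier, counted from the reactant at its lowest located minimum, by 1.5 kcal/mol. At B3LYP-D3(BJ)/def2-SVP, in electronic energy, the SMD (solvation model based on density) continuum model of toluene in place of the gas phase moves the barrier, counted from the reactant at its lowest located minimum, by 0.8 kcal/mol: the two values count as about the same.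

How high, finally, does the saddle point stand, and how much does that answer depend on the method? On the geometries optimised at B3LYP-D3(BJ)/def2-SVP, the saddle point's and those of the minima on both sides, the barrier in electronic energy above the minimum at the reactant end of the path in the gas phase comes to 43.4 kcal/mol at B3LYP-D3(BJ)/def2-SVP, 52.0 kcal/mol at M06-2X/6-311+G(d,p), 46.4 kcal/mol at PBE0-D3(BJ)/def2-SVP, 49.2 kcal/mol at ωB97M-V/def2-TZVP and 44.8 kcal/mol at PBE0-D3(BJ)/def2-TZVP. The blind forecast of 39.0 kcal/mol for the barrier in electronic energy above the minimum at the reactant end of the path at PBE0-D3(BJ)/def2-TZVP//B3LYP-D3(BJ)/def2-SVP in the gas phase proved 5.8 kcal/mol too low.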